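The methyl member: `CCC(=O)[N-:9][N+:5](C)=[CH2:7].C[C:3]#[CH:2]>>CCC(=O)[N:9]1[N:5](C)[CH2:7][CH:2]=[C:3]1C`

The methylthio member: `CCC(=O)[N-:9][N+:5](C)=[CH2:7].CS[C:3]#[CH:2]>>CCC(=O)[N:9]1[N:5](C)[CH2:7][CH:2]=[C:3]1SC`

Read from left to right, both reactions drawn here are of one class: each is a 1,3-dipolar cycloaddition of an azomethine imine to an alkyne.

One thing differs between the two: the group on C3, a methyl group in the methyl member and a methylthio group, bound through its sulfur, in the methylthio member. The azomethine imine is the same molecule in both. Its methylene carbon C7 is double-bonded to N5, which carries a methyl group and the formal plus charge. N5 is joined to N9, which carries the formal minus charge and a propanoyl group. The partner is a terminal alkyne: C2 bears its hydrogen and is triple-bonded to C3. In the methyl member that alkyne is propyne. Two bonds form, C7-C2 and N9-C3, in the same step, and nothing breaks as drawn. C7-N5 drops to a single bond, and C2-C3 is drawn double in the product. The changed group sits directly on a reacting atom: C3 gains a bond to N9 and keeps its group. Each product is a five-membered ring with two neighbouring nitrogens and three carbons. In that ring N9 keeps the propanoyl group, N5 keeps its methyl group, C7 is a ring methylene, and C2 and C3 carry the ring's double bond, with the changed group on C3, next to N9.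

Electronic energy and the gas phase apply to every barrier here; one set of geometries, from B3LYP-D3(BJ)/def2-SVP, serves both levels; gaps of 1.0 kcal/mol or less are left uncalled; the two barriers have the same kind of zero: the separated molecules.

At B3LYP/def2-SVP, the methyl member has a barrier of 15.8 kcal/mol and the methylthio member one of 13.6 kcal/mol; the methylthio member's is the lower by 2.2 kcal/mol.

At B3LYP-D3(BJ)/def2-SVP the calculation gives 8.6 kcal/mol for the methyl member and 5.5 kcal/mol for the methylthio member; the gap is 3.1 kcal/mol, and the lower barrier is the methylthio member's.

From B3LYP/def2-SVP to B3LYP-D3(BJ)/def2-SVP the methyl member's barrier moves by -7.2 kcal/mol and the methylthio member's by -8.1 kcal/mol; the methylthio member's barrier less the methyl member's makes a gap of -2.2 kcal/mol before the change and of -3.1 kcal/mol after, a move of 0.9 kcal/mol.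

With 99 pairs of 121 reactions of this class counted, a gap moves by 0.5 kcal/mol in the median where a barrier moves by 8.1 kcal/mol (sizes alone), and by 0.9 kcal/mol or less in eight pairs of ten; 69 of the pairs have a gap that is called at B3LYP/def2-SVP: at B3LYP-D3(BJ)/def2-SVP the order is kept in 63 of these, turned round in none and too close to call in 6; this pair is one of those counted.

Where a further pair of the class comes in, the gap at B3LYP/def2-SVP carries over to B3LYP-D3(BJ)/def2-SVP as it is, within 0.9 kcal/mol in eight cases of ten; the barriers themselves move at least twice as far: 8.1 kcal/mol in the median against 0.5 kcal/mol; the 0.9 kcal/mol comes from the spread of the gaps' moves and says nothing of the error of either level.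

With 0.9 kcal/mol, the move of this pair's gap lies within the allowance of 0.9 kcal/mol; the pair's order holds: the methylthio member has the lower barrier at B3LYP/def2-SVP and at B3LYP-D3(BJ)/def2-SVP.

How often such an estimate holds was counted on some computed cases of the class; for further cases it may hold less often.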